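`C[BH-:1](C)[N+:8](C1OCCO1)=[CH2:4]`

Look first at what is drawn. Boron B1 carries two methyl groups and the hydrogen H1, and it is bonded to nitrogen N8. B1 bears a negative formal charge and N8 a positive one. N8 also holds a five-membered ring with two oxygens, attached through the ring carbon that stands between those oxygens, and it is double-bonded to the methylene carbon C4. Here is the reaction: `C[BH-:1](C)[N+:8](C1OCCO1)=[CH2:4]>>C[B:1](C)[N:8](C1OCCO1)[CH3:4]`.

The step drawn here, read from left to right, is a hydride shift from boron to carbon in the Lewis adduct of a borane and an imine.

The step starts from the Lewis adduct of the borane and the imine, and the B-N bond stays; this calculation treats that adduct alone, in the gas phase.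

What must change? H1-C4 forms and B1-H1 breaks, while C4-N8 drops to a single bond. In the product C4 is a methyl group on N8, and neither B1 nor N8 has a formal charge.

What could you expect from this alone? From the structures one would expect the step to run downhill. The forecaster reasoned that the separated charges of the reactant would be costly. It reasoned that a carbon-hydrogen bond would replace a weaker boron-hydrogen bond. It also expected donation from nitrogen into the empty p orbital of boron to make up for the lost carbon-nitrogen pi bond. For the climb, the forecaster thought that the shift would tolerate a tight geometry because hydrogen has no directional orbitals. It argued that H1 would already be polarized toward the positive center.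

So how high is the climb? Barriers are counted from the reactant at its lowest located minimum; unless something else is named they are given in electronic energy, in the gas phase, at ωB97M-V/def2-TZVP//B3LYP-D3(BJ)/def2-SVP. Take the bare electronic energy as the starting place. The calculation gives a 24.1 kcal/mol barrier in electronic energy above the reactant at its lowest located minimum at ωB97M-V/def2-TZVP//B3LYP-D3(BJ)/def2-SVP in the gas phase.

The blind forecast of 15.0 kcal/mol for the barrier in electronic energy above the reactant at its lowest located minimum at ωB97M-V/def2-TZVP//B3LYP-D3(BJ)/def2-SVP in the gas phase was 9.1 kcal/mol too low.

Now walk through the other kinds of energy. Zero-point energy comes next, and with it the step has a 22.5 kcal/mol barrier in electronic energy with zero-point energy above the reactant at its lowest located minimum at ωB97M-V/def2-TZVP//B3LYP-D3(BJ)/def2-SVP in the gas phase. Going from electronic energy to electronic energy with zero-point energy at B3LYP-D3(BJ)/def2-SVP in the gas phase lowers the barrier, counted from the reactant at its lowest located minimum, by 1.6 kcal/mol.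

What do we mean by the enthalpy of activation? It is the heat content of the saddle point minus that of the reactant, with zero-point and thermal energy counted in at both ends. For this step you find a 22.5 kcal/mol barrier in enthalpy above the reactant at its lowest located minimum at ωB97M-V/def2-TZVP//B3LYP-D3(BJ)/def2-SVP in the gas phase. Going from electronic energy to enthalpy at B3LYP-D3(BJ)/def2-SVP in the gas phase lowers the barrier, counted from the reactant at its lowest located minimum, by 1.6 kcal/mol.

And free energy? The harmonic treatment yields a 22.2 kcal/mol barrier in free energy (harmonic, 1 atm) above the reactant at its lowest located minimum at ωB97M-V/def2-TZVP//B3LYP-D3(BJ)/def2-SVP in the gas phase. Going from electronic energy to free energy (harmonic, 1 atm) at B3LYP-D3(BJ)/def2-SVP in the gas phase lowers the barrier, counted from the reactant at its lowest located minimum, by 1.9 kcal/mol. Change the standard state and you read a 22.2 kcal/mol barrier in free energy (harmonic, 1 M) above the reactant at its lowest located minimum at ωB97M-V/def2-TZVP//B3LYP-D3(BJ)/def2-SVP in the gas phase.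

Treat the low modes after Grimme, and the step shows a 22.4 kcal/mol barrier in free energy (low modes after Grimme, 1 atm) above the reactant at its lowest located minimum at ωB97M-V/def2-TZVP//B3LYP-D3(BJ)/def2-SVP in the gas phase. Going from electronic energy to free energy (low modes after Grimme, 1 atm) at B3LYP-D3(BJ)/def2-SVP in the gas phase lowers the barrier, counted from the reactant at its lowest located minimum, by 1.7 kcal/mol. The other standard state gives a 22.4 kcal/mol barrier in free energy (low modes after Grimme, 1 M) above the reactant at its lowest located minimum at ωB97M-V/def2-TZVP//B3LYP-D3(BJ)/def2-SVP in the gas phase.

Where does the step lead? The path has a -40.2 kcal/mol reaction energy in electronic energy between the minima at the two ends of the path at B3LYP-D3(BJ)/def2-SVP in the gas phase. The path also has a -40.4 kcal/mol reaction energy in electronic energy between the minima at the two ends of the path at ωB97M-V/def2-TZVP//B3LYP-D3(BJ)/def2-SVP in the gas phase. The step shows a -40.4 kcal/mol reaction energy in electronic energy between the separate, relaxed molecules of the two sides at ωB97M-V/def2-TZVP//B3LYP-D3(BJ)/def2-SVP in the gas phase.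

The blind forecast of -38.0 kcal/mol for the reaction energy in electronic energy between the separate, relaxed molecules of the two sides at ωB97M-V/def2-TZVP//B3LYP-D3(BJ)/def2-SVP in the gas phase was 2.4 kcal/mol too high.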